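`C=CC[N:5]=[N+:3]=[N-:1].FC(F)(F)OC[C:9]#[CH:6]>>C=CC[n:5]1[n:3][n:1][c:9](COC(F)(F)F)[cH:6]1`

`C=CC[N:5]=[N+:3]=[N-:1].COCC[C:9]#[CH:6]>>C=CC[n:5]1[n:3][n:1][c:9](CCOC)[cH:6]1`

One class holds both reactions shown: taken from left to right as drawn, either one is a 1,3-dipolar cycloaddition of an azide to an alkyne.

Both reactions start from the same azide, `C=CC[N:5]=[N+:3]=[N-:1]`, an allyl group on the chain N5, N3, N1, and both end in a triazole ring. The left-hand side of each pairs this azide with a terminal alkyne whose triple bond joins C6, which bears hydrogen, to C9, which bears a methylene carbon: `FC(F)(F)OC[C:9]#[CH:6]` in the trifluoromethoxy member, `COCC[C:9]#[CH:6]` in the methoxymethyl member. The right-hand side of each is one molecule, `C=CC[n:5]1[n:3][n:1][c:9](COC(F)(F)F)[cH:6]1` in the trifluoromethoxy member and `C=CC[n:5]1[n:3][n:1][c:9](CCOC)[cH:6]1` in the methoxymethyl member. Its five-membered ring runs N5, N3, N1, C9, C6. Two bonds are new on the right-hand side: N5-C6 forms, and N1-C9 forms. The drawn triple bond between C6 and C9 is gone, as are the two cumulated double bonds of the azide chain and the formal charges on N3 and N1; all of these atoms stay bonded as ring members. The one changed group stands on the methylene carbon attached to C9: the trifluoromethoxy group in the trifluoromethoxy member, through its oxygen, and the methoxymethyl group in the methoxymethyl member, through its carbon. On each side of each reaction this group sits one carbon removed from C9, whose bonds change, with the methylene carbon between them.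

Structures are not part of the comparison: reactants and products are those of B3LYP-D3(BJ)/def2-SVP, and so are the harmonic frequencies; for both members the reaction energy is taken between the separate, relaxed molecules of the two sides, right-hand side less left-hand side; a difference of 1.0 kcal/mol or less is too close to call; above that, the lower reaction energy is the more negative or less positive one; neither the level nor the medium changes: each number is a reaction energy at B3LYP-D3(BJ)/def2-SVP in the gas phase; a molecule's zero-point-corrected energy takes in, beside the electronic energy, the energy that its harmonic vibrations keep at absolute zero.

For the reaction energy in electronic energy the calculation returns -78.5 kcal/mol for the trifluoromethoxy member and -76.7 kcal/mol for the methoxymethyl member; the difference comes to 1.8 kcal/mol, and the lower value belongs to the trifluoromethoxy member.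

In the zero-point-corrected energy the reaction energy of the trifluoromethoxy member is -73.6 kcal/mol and that of the methoxymethyl member -71.7 kcal/mol; the two differ by 1.9 kcal/mol, with the trifluoromethoxy member the lower.

The difference, the methoxymethyl member's reaction energy less the trifluoromethoxy member's, is itself a reaction energy: that of a formal exchange, the methoxymethyl member's reaction run forwards and the trifluoromethoxy member's run backwards.

The trifluoromethoxy member's reaction energy shifts by +4.9 kcal/mol between electronic energy and the zero-point-corrected energy; the methoxymethyl member's shifts by +5.0 kcal/mol: the difference goes from +1.8 kcal/mol to +1.9 kcal/mol, a change of 0.1 kcal/mol.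

For this class the count runs over 697 pairs, which draw on 504 reactions: a pair's difference changes by a median of 0.1 kcal/mol, against 5.0 kcal/mol for a reaction energy alone, both as sizes; in eight pairs out of ten the change is 0.3 kcal/mol or less; a lower member is named in electronic energy in 438 pairs; in the zero-point-corrected energy that member stays lower in 424, gives way in none, and the call is too close in 14; the pairs counted for the class include this pair.

If a pair is a new one of this class, take the difference as it stands in electronic energy and use that value in the zero-point-corrected energy: eight pairs out of ten stay within 0.3 kcal/mol; of the 438 ranked pairs the ranking survives in 424; for a single reaction energy the median shift is 5.0 kcal/mol: at least twice a difference's 0.1 kcal/mol; agreement between the two settings is counted; the accuracy of the harmonic treatment is a separate matter.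

This pair's own difference changes by 0.1 kcal/mol between the two settings, within the rule's 0.3 kcal/mol; the ranking is the same both times: the trifluoromethoxy member lies lower in electronic energy and in the zero-point-corrected energy.

How often such an estimate holds was counted on some computed cases of the class; for further cases it may hold less often.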